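`CC(=O)N[CH2:7][CH2:2][Se@@:5](C)=[O:1]>>CC(=O)N[CH:7]=[CH2:2].C[Se:5][OH:1]`

`C[Si](C)(C)C[CH2:7][CH2:2][Se@:5](C)=[O:1]>>C[Se:5][OH:1].C[Si](C)(C)C[CH:7]=[CH2:2]`

The two reactions shown share their class: either one, taken from left to right as drawn, is a selenoxide syn elimination.

Both reactions share one reacting core: a two-carbon chain C7-C2 with H7 on C7 and Se5 on C2, where Se5 also carries a methyl group and the oxygen O1. Each left-hand side is one molecule, and each right-hand side is two: an alkene and a small selenium compound. That selenium compound is one and the same in both members: Se5 bears the methyl group and O1, and O1 bears the former H7. In the alkene, C7 and C2 are the two ends of the double bond, and C2 is a terminal methylene. Between the two sides, H7-O1 forms, while H7-C7 and C2-Se5 break. C7-C2 rises to a double bond. The selenium-oxygen bond is drawn double on the left-hand side and single on the right-hand side.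

The one group that is changed is the substituent on C7. In the acetamido member it is the acetamido group, joined to C7 through its nitrogen. In the (trimethylsilyl)methyl member it is the (trimethylsilyl)methyl group, joined to C7 through its methylene carbon, which bears the silicon. On the left-hand side, this group sits directly on an atom whose bonds change. On the right-hand side, it sits on C7 at one end of the double bond, and the selenium compound does not contain it.

A reaction energy is, for both members, the difference between the separate, relaxed molecules of the two sides, left-hand side subtracted from right-hand side; reaction energies are ranked with their signs, the more negative being the lower, and not ranked at 1.0 kcal/mol or less apart; structures are not part of the comparison: reactants and products are those optimised at B3LYP-D3(BJ)/def2-SVP for both levels; gas phase and electronic energy are common to the four reaction energies.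

The acetamido member's reaction energy at B3LYP-D3(BJ)/def2-SVP amounts to 0.1 kcal/mol, the (trimethylsilyl)methyl member's to 2.5 kcal/mol; the difference comes to 2.4 kcal/mol, and the lower value belongs to the acetamido member.

At ωB97M-V/def2-TZVP the reaction energy of the acetamido member is 0.6 kcal/mol and that of the (trimethylsilyl)methyl member 0.7 kcal/mol: a difference of 0.1 kcal/mol, too close to call.

Run the (trimethylsilyl)methyl member's reaction forwards and the acetamido member's backwards, on paper: the energy of that exchange is the (trimethylsilyl)methyl member's reaction energy less the acetamido member's.

The step from B3LYP-D3(BJ)/def2-SVP to ωB97M-V/def2-TZVP changes the reaction energy of the acetamido member by +0.5 kcal/mol and that of the (trimethylsilyl)methyl member by -1.8 kcal/mol; that takes the difference from +2.4 kcal/mol to +0.1 kcal/mol: a change of 2.3 kcal/mol.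

The count for this class covers 60 pairs built from 61 reactions: the median sizes are 0.5 kcal/mol for the shift of a reaction energy and 0.6 kcal/mol for the change of a difference; in eight pairs out of ten the change stays at 1.5 kcal/mol or less; 45 pairs can be ranked at B3LYP-D3(BJ)/def2-SVP, and at ωB97M-V/def2-TZVP the ranking is unchanged in 36, reversed in none and lost, as too close, in 9; that count includes this pair.

Given a further pair from this class, the difference at ωB97M-V/def2-TZVP can be put equal to the one at B3LYP-D3(BJ)/def2-SVP, a rule that is off by 1.5 kcal/mol or less eight times out of ten; the lower member stays the lower in 36 of 45 pairs that can be ranked; here the difference is no steadier than a single reaction energy, whose median shift is 0.5 kcal/mol against 0.6 kcal/mol; the accuracy of either level is not what these counts test.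

Held against that rule, this pair's difference changes by 2.3 kcal/mol, outside the rule's 1.5 kcal/mol; the acetamido member lies lower at B3LYP-D3(BJ)/def2-SVP, while at ωB97M-V/def2-TZVP no lower member can be named.

How often such an estimate holds was counted on some computed cases of the class; for further cases it may hold less often.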